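Let us read one step together, and keep your eyes on the labels: `C[C@@:4]12[CH:2]=[CH:8][C@@H:9]([C:7](=O)[O:5]1)[C:11](C(F)(F)F)=[CH:1]2>>C[c:4]1[cH:2][cH:8][cH:9][c:11](C(F)(F)F)[cH:1]1.O=[C:7]=[O:5]`. The forecaster thought of one thing on seeing these structures: a bridged lactone would expel carbon dioxide and leave an aromatic ring behind. As drawn, from left to right, this step is a retro-Diels-Alder loss of carbon dioxide from the bicyclic adduct of a 2-pyrone and an alkyne.

What can you read off the drawing? C9-C7 breaks and C4-O5 breaks. C7 carries the carbonyl oxygen and is joined to O5, so C7 and O5 leave together as carbon dioxide. C4 bears the methyl group, C11 bears the trifluoromethyl group, and C1 stands between them in the ring that stays behind.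

The forecaster judged that the driving force would be very large. It reasoned that both bonds would still need a real stretch to start delocalizing, and it concluded that the transition state would be central. How far should each bond stretch? The forecaster argued that a carbon-oxygen bond to a quaternary carbon would weaken easily because the methyl group and the neighbouring alkene carbons would stabilize positive character at C4. C9-C7 was thought to have no comparable push. So the forecaster expected C4-O5 to stretch further than C9-C7. How high should the barrier be? The forecaster reasoned that the aromatic product would lower the cost of breaking two bonds at once. It thought the trifluoromethyl group would slow the electron release slightly.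

Now open the calculation. The path runs in one stage, and its saddle point has a single imaginary frequency of 524i cm-1. What happens to the carbon-carbon bond of the bridge? You begin from a C9-C7 distance of 1.55 Å at the reactant end of the path and arrive at a C9-C7 distance of 1.74 Å at the transition state. The forecast of 2.05 Å for C9-C7 was 0.31 Å too long. And the carbon-oxygen bond? Here you begin from a C4-O5 distance of 1.48 Å at the reactant end of the path and come to a C4-O5 distance of 1.94 Å at the transition state. The forecast of 2.20 Å for C4-O5 was 0.26 Å too long.

Distances leave one question open: how far has each bond come? By bond order is meant the Wiberg bond order in the IAO basis, by charge the IAO charge, at B3LYP-D3(BJ)/def2-SVP. The two breaking bonds show a bond order of 0.66 for C9-C7 at the transition state and a bond order of 0.43 for C4-O5. C9-C7 has made 27% of its change in bond order, and C4-O5 has made 51% of its change in bond order. On average the two breaking bonds stand at 39% of their change in bond order. The blind forecast that the transition state would be central does not hold: the transition state is early.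

Look at the ring and the leaving unit as well: you read a bond order of 1.73 for C8-C2 at the transition state, a bond order of 1.70 for C11-C1 and a bond order of 1.39 for O5-C7. And the motion across the saddle point? Of the stretching of the two breaking bonds in the imaginary mode, C9-C7 makes up 48%.

Now the energy you have been waiting for. Barriers are counted from the minimum at the reactant end of the path; unless something else is named they are given in electronic energy, in the gas phase, at ωB97M-V/def2-TZVP//B3LYP-D3(BJ)/def2-SVP. Over the whole step you get a reaction energy of -45.7 kcal/mol in electronic energy between the minima at the two ends of the path at ωB97M-V/def2-TZVP//B3LYP-D3(BJ)/def2-SVP in the gas phase. And the climb? It comes out as a barrier in electronic energy above the minimum at the reactant end of the path at ωB97M-V/def2-TZVP//B3LYP-D3(BJ)/def2-SVP in the gas phase that comes to 18.1 kcal/mol. The blind forecast of 27.0 kcal/mol for the barrier in electronic energy above the minimum at the reactant end of the path at ωB97M-V/def2-TZVP//B3LYP-D3(BJ)/def2-SVP in the gas phase was 8.9 kcal/mol too high.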